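Notes to self on what "the barrier" means for this one.

In `Br[c:3]1[cH:2][cH:4]o[cH:1]1` a bromine sits on C3, and the ring oxygen links C1 and C4, the two ends of the diene. C1 is the end next to the bromine-bearing carbon; C4 has C2, which carries only hydrogen, as its neighbour. In `O=C1C=CC(=O)[CH:7]=[C:6]1Cl` the chlorine sits on C6, hydrogen sits on C7, and each of these two doubly bonded carbons has a carbonyl carbon as a neighbour. The product as drawn is `O=C1C=CC(=O)[C@@H:7]2[C@H:4]3O[C@H:1]([C:3](Br)=[CH:2]3)[C@:6]12Cl`.

The step drawn here, read from left to right, is a Diels-Alder reaction.

C4-C7 and C1-C6 form. C2-C3 rises to a double bond, while C4-C2, C3-C1 and C7-C6 each drop to a single bond. The oxygen remains as a bridge between C1 and C4. The transition state is endo, and its reacting atoms form a ring of six atoms.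

So how high is this saddle point, and what happens to that number when the kind of energy or the level changes?

Convention for these notes: unless something else is named, barriers are counted from the separated molecules and given in electronic energy, in the gas phase, at ωB97M-V/def2-TZVP//B3LYP-D3(BJ)/def2-SVP. The calculation gives a barrier of 15.9 kcal/mol at ωB97M-V/def2-TZVP//B3LYP-D3(BJ)/def2-SVP in the gas phase, in electronic energy, above the separated molecules.

Now through the kinds of energy. Zero-point energy brings a barrier of 16.7 kcal/mol at ωB97M-V/def2-TZVP//B3LYP-D3(BJ)/def2-SVP in the gas phase, in electronic energy with zero-point energy, above the separated molecules. The enthalpy of activation is the difference in enthalpy between the transition state and the reactants. Here that kind of energy gives a barrier of 16.3 kcal/mol at ωB97M-V/def2-TZVP//B3LYP-D3(BJ)/def2-SVP in the gas phase, in enthalpy, above the separated molecules. The move to free energy gives a barrier of 30.7 kcal/mol at ωB97M-V/def2-TZVP//B3LYP-D3(BJ)/def2-SVP in the gas phase, in free energy (harmonic, 1 atm), above the separated molecules. Treating the low modes differently gives a barrier of 31.3 kcal/mol at ωB97M-V/def2-TZVP//B3LYP-D3(BJ)/def2-SVP in the gas phase, in free energy (low modes after Grimme, 1 atm), above the separated molecules. A change of standard state gives a barrier of 29.4 kcal/mol at ωB97M-V/def2-TZVP//B3LYP-D3(BJ)/def2-SVP in the gas phase, in free energy (low modes after Grimme, 1 M), above the separated molecules. Its harmonic partner is a barrier of 28.8 kcal/mol at ωB97M-V/def2-TZVP//B3LYP-D3(BJ)/def2-SVP in the gas phase, in free energy (harmonic, 1 M), above the separated molecules.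

Next, keep the structures and swap the level used for the energy. With the saddle point and the minima on both sides kept as optimised at B3LYP-D3(BJ)/def2-SVP, the barrier in electronic energy above the separated molecules in the gas phase comes to 13.5 kcal/mol at B3LYP-D3(BJ)/def2-SVP, 26.1 kcal/mol at B3LYP/6-31G(d), 19.5 kcal/mol at ωB97X-D/def2-TZVP and 15.9 kcal/mol at ωB97M-V/def2-TZVP.

How far does each one sit from the geometry's own level? Set against B3LYP-D3(BJ)/def2-SVP, B3LYP/6-31G(d)//B3LYP-D3(BJ)/def2-SVP raises the barrier, counted from the separated molecules, by 12.6 kcal/mol; both barriers are in electronic energy in the gas phase. Next, set against B3LYP-D3(BJ)/def2-SVP, ωB97X-D/def2-TZVP//B3LYP-D3(BJ)/def2-SVP raises the barrier, counted from the separated molecules, by 6.0 kcal/mol; both barriers are in electronic energy in the gas phase.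

Where does the step lead? The path shows a reaction energy of 3.5 kcal/mol at B3LYP-D3(BJ)/def2-SVP in the gas phase, in electronic energy, between the minima at the two ends of the path. The calculation closes on a reaction energy of -3.9 kcal/mol at ωB97M-V/def2-TZVP//B3LYP-D3(BJ)/def2-SVP in the gas phase, in electronic energy, between the minima at the two ends of the path.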